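Looking at `c1(c(c2c(cccc2)c(c1)C)C[N:6]([C@@H]1CC[C@@H](C(=O)O)C1)CCC[CH2:2][Br:4])O[C@H]1CC[C@H](C(C)(C)C)CC1>>[C@H]1(CC[C@H](C1)[N+:6]1(Cc2c(O[C@H]3CC[C@H](C(C)(C)C)CC3)cc(c3ccccc23)C)[CH2:2]CCC1)C(=O)O.[Br-:4]`, the forecaster thought of charge separation. The change drawn is a displacement of bromide by an amine of the same chain, which closes a ring. In the reactant, N6 carries three carbon groups: the arylmethyl group on the naphthalene core, the cyclopentane ring bearing the carboxylic acid, and the four-carbon chain that ends in C2 and Br4. The naphthalene also bears a methyl group and an ether oxygen tied to a tert-butylcyclohexane ring. Two bonds change: N6-C2 forms and C2-Br4 breaks. The product is a cation with a five-membered ring around a positive nitrogen, with bromide as the anion.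

The forecaster pictured the lone pair on N6 attacking C2 from the back side and expelling bromide. It reasoned that a neutral molecule turning into a separated cation and anion should pay for that charge separation, and that this cost should dominate the barrier. The forecaster judged bromide a good leaving group and C2 an accessible primary carbon. It thought that closing a five-membered ring should cost little. Those features were expected to lower the barrier against a simple intermolecular case. The forecaster argued that the arylmethyl group and the cyclopentyl ring on N6 should raise the energy as the fourth substituent arrives. It assumed that the step would be uphill and the transition state late. The forecaster expected C2-Br4 to be stretched well beyond its normal length. It expected N6-C2 to be fairly advanced but clearly longer than the final bond.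

For the energies, counting starts at the minimum on the reactant side, with gas-phase electronic energy, where nothing else is named. Geometries and energies are those of OrbMol v2, a neural network potential. Ring closure here costs a 23.8 kcal/mol barrier. The blind forecast of 25.0 kcal/mol for the barrier lay 1.2 kcal/mol too high. The step also comes with a -4.9 kcal/mol reaction energy between the path's two minima, where the products stay together as an ion pair. At this level, and for that ion pair, the guess that the step would be uphill did not hold. One initial conformer lies behind the barrier.

On the bonds, Wiberg bond orders were computed with GFN2-xTB. The saddle point shows N6-C2 with a bond order of 0.32 at the saddle beside C2-Br4 with a bond order of 0.55.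

Now the geometry of the leaving group: the reactant has C2-Br4 measuring 1.95 Å at the path's reactant end, and the optimised saddle point shows a C2-Br4 separation of 2.50 Å at the saddle. The guess of 2.60 Å for C2-Br4 ended up 0.10 Å too long. For the new bond, the product has N6-C2 of length 1.53 Å at the product end of the path, and the saddle point shows an N6-C2 length of 2.06 Å in the transition structure. The guess of 2.05 Å for N6-C2 came out 0.01 Å too short. The potential was fitted to ωB97M-V in def2-TZVPD.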